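Where on its path does the saddle point of the step `C[CH:6]=[N+:3]=[N-:4].CC[C:8](C)=[S:1]>>CC[C@@:8]1(C)[N:4]=[N:3][C@H:6](C)[S:1]1` lie, and where does that place the step among others of its class?

Two bonds have to be made, C6-S1 and N4-C8. C6-N3 drops to a single bond, and S1-C8 drops to a single bond. No bond is drawn as breaking, and N3 and N4 are joined by a double bond as drawn on both sides of the arrow. As drawn, from left to right, this step is a 1,3-dipolar cycloaddition of a diazo compound to a thiocarbonyl group.

The left-hand reactant is a chain of C6, N3 and N4. C6 carries a methyl group and one hydrogen. N3, in the middle of the chain, carries the formal positive charge. N4, at the end of the chain, carries the formal negative charge and has no substituent. The right-hand reactant is a thioketone. S1 is doubly bonded to C8 and has no other neighbour. C8 carries a methyl group and an ethyl group, so it has no hydrogen, and the methylene end of the ethyl group is bonded directly to it.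

The two ends of the diazo chain, C6 and N4, therefore meet the two atoms of the thiocarbonyl group: C6 is joined to S1, and N4 is joined to C8. In the product these new links close a ring that runs from S1 through C6, N3, N4 and C8 back to S1. S1 is bonded there to both carbons, and N3 and N4 are neighbours in the ring with no formal charge on either. C6 still carries its methyl group and its hydrogen, and its other two neighbours are S1 and N3. C8 still carries its methyl group and its ethyl group, and its other two neighbours are S1 and N4. Both ring carbons are drawn as stereocentres. No atom leaves: everything in the two reactants ends up in the one product. At the saddle point the reacting atoms form a ring of five atoms: S1, C6, N3, N4 and C8.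

Counted from the complex of the two partners, the energies are electronic, at B3LYP-D3(BJ)/def2-SVP in the gas phase; how far a bond has come is measured by the share made of its change in Wiberg bond order from end to end of the path. This step's barrier is 6.0 kcal/mol and its reaction energy -26.6 kcal/mol. At the saddle point C6-S1 measures 2.52 Å (bond order 0.29) and N4-C8 measures 2.25 Å (bond order 0.29). 29%: so far, on the mean, the two forming bonds have come at the saddle point; over 49 steps of the class, computed alike, the median is 31%, and the middle eight tenths run from 27% to 37%: this step lies inside that span. These steps split at their median reaction energy, -23.1 kcal/mol: the more downhill half has its saddle points at a median of 28%, the other half at 36%: in this class the bonds have come less far at the saddle points of the more downhill steps; this step is of the more downhill half. Three classes, computed alike and ordered by their median reaction energies, each with that median and, behind it, the median of how far the bonds have come at its saddle points: a 1,3-dipolar cycloaddition of a nitrile imine to a carbonyl group, 54 steps: -42.9 kcal/mol, 26%; this step's class, 49 steps: -23.1 kcal/mol, 31%; a sulfoxide syn elimination, 65 steps: +1.2 kcal/mol, 50%. A next step of this step's class has 6 points to allow for around the class's median: eight of ten or more of its steps keep within that; less far the more downhill that next step is. With the geometries unchanged, a better level, ωB97M-V/def2-TZVP, gives this step a reaction energy of -34.3 kcal/mol. At ωB97M-V/def2-TZVP the median reaction energy for this step's class would be about -31 kcal/mol in place of -23.1 kcal/mol. At ωB97M-V/def2-TZVP the median reaction energy for the sulfoxide syn elimination would be about +10 kcal/mol in place of +1.2 kcal/mol.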